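The molecule as drawn is a methyl ester whose carbonyl carbon also carries a cyano group; the product has the cyano group on the former carbonyl oxygen, next to a carbon drawn with a negative charge and a methoxy oxygen drawn with a positive one. The whole step is `C[O:6][C:7](=[O:8])[C:9]#N>>C[O+:6]=[C-:7][O:8][C:9]#N`. One bond forms, O8-C9, and one bond breaks, C7-C9.

In the order reactant end of the path, transition state, product end, the bonds that change have these Wiberg orders (IAO basis, at B3LYP-D3(BJ)/def2-SVP): O8-C9 0.07, 0.72, 1.12; C7-C9 0.98, 0.61, 0.01; O6-C7 1.12, 1.37, 1.49; C7-O8 1.78, 1.29, 1.04.

O8 is the carbonyl oxygen of the ester, C9 is the carbon of the cyano group, and C7 is the ester carbon that holds both of them at the start. In the calculation, of the bonds that form or break, O8-C9, which forms, has come furthest at the transition state, 62% of its change in bond order, and C7-C9, which breaks, least, 38%. These three atoms make up the ring at the saddle point, while the methoxy oxygen O6 sits outside that ring.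

The transition state has a single imaginary frequency of 574i cm-1; of the stretching of the two forming and breaking bonds in that mode C7-C9 makes up the largest share, 55%.

In e, and once more in the order reactant end of the path, transition state, product end, the labelled atoms bear these IAO charges, at B3LYP-D3(BJ)/def2-SVP: O6 -0.30, -0.22, -0.21; C7 0.50, 0.32, 0.15; C9 0.09, 0.24, 0.32; O8 -0.40, -0.31, -0.26.

C7 is the carbon that the product drawing marks with the formal negative charge, flanked there by the two oxygens. By the computed charges, the largest shift toward negative charge among the labelled atoms on the way to the transition state is C7's: 0.18 e. C9 is triply bonded to nitrogen on both sides of the arrow and swaps its carbon neighbour for an oxygen neighbour. For the cyano carbon, the largest shift toward positive charge among the labelled atoms on the way to the transition state is C9's: 0.15 e.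

The Wiberg orders of an atom's own changing bonds, summed at the reactant end of the path, then at the transition state, then at the product end: C7 (C7-C9, O6-C7 and C7-O8): 3.88, 3.27, 2.54, with a value at the transition state that is neither its lowest nor its highest by as much as 0.10; C9 (O8-C9 and C7-C9): 1.05, 1.33, 1.13, with its highest value at the transition state.

For moving the cyano group from the ester carbon C7 to the oxygen O8, the calculation finds a barrier of 94.7 kcal/mol in electronic energy above the minimum at the reactant end of the path at ωB97M-V/def2-TZVP//B3LYP-D3(BJ)/def2-SVP in the gas phase.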